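What happens in this step, `Cc1ccc(C(C)(C)[CH:6]=[O+:3][BH3-:5])cc1>>Cc1ccc(C(C)(C)[CH2:6][O:3][BH2:5])cc1`, and how much does its barrier depend on the kind of calculation?

H5-C6 has to be made and B5-H5 has to be broken. The step drawn here, read from left to right, is a hydride shift from boron to carbon in the Lewis adduct of a borane and a carbonyl compound.

Start with the molecule on the left, `[BH3-:5][O+:3]=[CH:6]C(C)(C)c1ccc(C)cc1`. C6 is the carbonyl carbon: it bears one hydrogen, a double bond to O3 and a quaternary carbon. That quaternary carbon holds no hydrogen; it carries two methyl groups and a benzene ring, and the ring has another methyl group at the para position. O3 has two neighbours, C6 and B5, and carries a formal positive charge as drawn. B5 carries the formal negative charge and has four bonds, one to O3 and three to hydrogen. H5 is one of those three hydrogens. The molecule is neutral overall.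

The reacting atoms make a chain that runs C6, O3, B5, H5, and H5 leaves boron for the carbon at the other end of that chain. The two methyl groups on the quaternary carbon, the benzene ring and the methyl group on that ring are drawn alike on both sides, and no ring forms or opens.

In the product, `[BH2:5][O:3][CH2:6]C(C)(C)c1ccc(C)cc1`, H5-C6 is the new bond and C6 bears two hydrogens. C6-O3 drops to a single bond. The formal charges are gone from O3 and B5, and B5 now bears two hydrogens and O3, three bonds in all. B5-O3 is drawn as a single bond on both sides.

Electronic energies in the gas phase, barriers from the reactant at its lowest located minimum; both levels on geometries from B3LYP-D3(BJ)/def2-SVP. -0.5 kcal/mol: by so much this step's barrier moves from B3LYP-D3(BJ)/def2-SVP, 15.2 kcal/mol, to B3LYP-D3(BJ)/def2-TZVP, 14.7 kcal/mol. The class's own record, 120 steps computed alike: a median move of -0.8 kcal/mol, eight of ten from -1.4 kcal/mol to -0.3 kcal/mol: this step lies inside that span. A next step of this class computed alike: its barrier at B3LYP-D3(BJ)/def2-SVP plus the class's median, give or take 0.6 kcal/mol, is what to expect at B3LYP-D3(BJ)/def2-TZVP: it held in eight of ten or more of these steps. On this step itself 15.2 kcal/mol with the median added gives 14.4 kcal/mol, 0.3 kcal/mol from the 14.7 kcal/mol at B3LYP-D3(BJ)/def2-TZVP: within that allowance; without the median added the miss is 0.5 kcal/mol; this step is one of the 120 steps counted.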